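As drawn, `C[Si](C)(C)C[C:9]1=[C:5](C(F)(F)F)[CH2:3][C:7](=[O:6])[CH2:1]1>>C[Si](C)(C)C[C:9]([C:5](C(F)(F)F)=[CH2:3])=[CH2:1].[C-:7]#[O+:6]` carries a trifluoromethyl group on C5 and a trimethylsilylmethyl group on C9, and these two carbons are joined by the ring double bond. The reactant `C[Si](C)(C)C[C:9]1=[C:5](C(F)(F)F)[CH2:3][C:7](=[O:6])[CH2:1]1` is a five-membered ring ketone. Its ring runs through C1, C3, C5, C7 and C9. C7 is the carbonyl carbon, double-bonded to O6 and bonded to the two methylene carbons C3 and C1. The step drawn here, read from left to right, is a cheletropic loss of carbon monoxide from a cyclic ketone to a diene.

Each methylene carbon links the carbonyl carbon to one of the substituted alkene carbons: C3 is bonded to C5, the carbon with the trifluoromethyl group, and C1 is bonded to C9, the carbon with the trimethylsilylmethyl group. The three fluorine atoms stand on a carbon attached directly to C5. The silicon atom stands one methylene link away from C9 and bears three methyl groups. C3 and C1 each bear two hydrogens, and C7 bears no substituent beyond O6 and its two ring bonds.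

Two bonds break in this step, C3-C7 and C1-C7, and they are the two ring bonds of the same carbon, C7. The carbonyl unit leaves the ring through these two cuts, and the ring is lost. No new bond joins atoms that were apart in the reactant, and every other change is a change of bond order. C3-C5 rises to a double bond. C9-C1 also rises to a double bond. C5-C9 drops to a single bond. C7-O6 is drawn as a double bond in the ketone and as a triple bond in `[C-:7]#[O+:6]`, the carbon monoxide, with a formal negative charge on C7 and a formal positive charge on O6.

The four carbons C3, C5, C9 and C1 remain as an open chain, with a double bond at each end and a single bond in the middle: this is the diene `[CH2:1]=[C:9](C[Si](C)(C)C)[C:5](=[CH2:3])C(F)(F)F`. Its two inner carbons, C5 and C9, keep the trifluoromethyl and trimethylsilylmethyl groups, and C3 and C1 are its two methylene ends. One molecule thus gives two, and every atom of the reactant reappears: C7 and O6 in carbon monoxide, all the others in the diene.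

Energies are electronic, at B3LYP-D3(BJ)/def2-SVP in the gas phase, counted from the minimum at the reactant end of the path; how far a bond has come means the share made of its change in Wiberg bond order between the path's two ends. The step has a barrier of 56.4 kcal/mol and a reaction energy of +32.5 kcal/mol. At the saddle point C3-C7 measures 2.11 Å (bond order 0.41) and C1-C7 measures 2.16 Å (bond order 0.39). There the two breaking bonds have come 59% of their way on the mean; in its class, 333 steps computed alike, the median is 58% and eight of ten lie between 56% and 60%: this step lies at the upper edge of that span, within a point of its end. Halved at the median of their reaction energies, +28.4 kcal/mol, these steps show a median of 57% at the saddle points of the less uphill half and of 58% in the other half: within a point of each other: in this class the two halves do not part; this step is of the more uphill half. Beside two other classes computed alike, from the most downhill on, each with its median reaction energy and the median of how far the bonds have come at its saddle points: 223 steps of the kind a 1,3-dipolar cycloaddition of a nitrone to an alkyne: -43.3 kcal/mol, 31%; 209 steps of the kind a four-electron ring opening of a 2H-oxete: -27.6 kcal/mol, 48%; this step's own class, 333 steps: +28.4 kcal/mol, 58%. On a next step of this step's class allow for 2 points to either side of the class's median: eight of ten or more of its steps lie within that. With the geometries unchanged, a better level, ωB97M-V/def2-TZVP, gives this step a reaction energy of +27.4 kcal/mol. At ωB97M-V/def2-TZVP the median reaction energy for this step's class would be about +24 kcal/mol in place of +28.4 kcal/mol.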